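Take the reactant as drawn, `C(=N/[CH3:3])/O[CH:6]=[O:4]`. C3 is a methyl carbon on the imine nitrogen, and H3 is one of its hydrogens. The imine carbon carries an oxygen, and that oxygen carries the formyl group, whose carbon is C6 and whose carbonyl oxygen is O4. In the product, `C1=N[CH2:3][C@H:6]([OH:4])O1`, there is a five-membered ring with a hydroxyl group on C6.

Setting the two drawings side by side gives the list of changes. C3-C6 forms and closes the ring. O4-H3 forms and makes the hydroxyl group. C3-H3 breaks. C6-O4 drops to a single bond. The four reacting atoms, C3, H3, O4 and C6, make up a ring of four atoms at the saddle point.

What would one expect from the structures alone? The forecaster reasoned that the methyl hydrogen is not acidic and that the imine nitrogen helps it only weakly. It thought the formate carbonyl oxygen a poor taker of that hydrogen, with no other base at hand. The forecaster judged that the charges building up on the methyl carbon and on the carbonyl group would find poor support, so it expected a costly step. For the geometry, the forecaster argued that the carbon-carbon bond could form only once the methyl carbon had become nucleophilic enough. The forecaster expected the breaking bond to hydrogen to be the further changed of the two. It expected a stretched bond to hydrogen and a long carbon-carbon contact.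

Bond orders (Wiberg, IAO basis) and IAO charges are ours, at B3LYP-D3(BJ)/def2-SVP on the geometries of the data set of Grambow, Pattanaik and Green, as is any energy named at that level. The saddle point and the energies at ωB97X-D3/def2-TZVP are that set's own: electronic energies with zero-point energy in the gas phase, each side as the set optimised it. The set checked that the motion of the imaginary mode fits the bonds that change, and it reports no path followed down from the saddle point.

How long are the three bonds at the saddle point? The calculation gives lengths of 1.91 Å for C3-C6 and 1.36 Å for O4-H3 and 1.37 Å for C3-H3 at the transition state. On the ring-closing bond: the forecast of 2.10 Å for C3-C6 is 0.19 Å longer than the calculated value. On the breaking bond: the forecast of 1.35 Å for C3-H3 is 0.02 Å shorter than the calculated value and counts as a hit.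

How far has each bond changed there? By bond order, C3-H3 has made 71% of its change in bond order, and C3-C6 has made 47% of its change in bond order. On these two bonds: the blind forecast that C3-H3 would be further along than C3-C6 at the transition state holds: C3-H3 is further along than C3-C6 at the transition state. For the new hydroxyl bond, O4-H3 has made 25% of its change in bond order at the transition state. Over the whole set, on average the three forming and breaking bonds stand at 48% of their change in bond order, and the saddle point is central.

Where does the charge sit while the hydrogen is held between carbon and oxygen? The calculation gives a charge of 0.15 e on H3 in the reactant and a charge of -0.40 e on O4. At the saddle point it gives a charge of 0.38 e on H3 at the transition state and a charge of -0.60 e on O4. The vibration that belongs to the saddle point has a single imaginary frequency of 1979i cm-1.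

Now the energies. The calculation gives an 80.3 kcal/mol barrier above the reactant. On the height of that climb: the blind forecast of 55.0 kcal/mol for the barrier lies 25.3 kcal/mol under the calculated value. The two sides compare through a reaction energy that comes to -0.7 kcal/mol. For the way back the calculation gives a reverse barrier of 81.0 kcal/mol above the product.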